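Which bonds change when the substrate meets the acetyl dimethylaminopyridinium and the isobutyrate, and what does that step cost?

Let us look at the drawn reaction together: `COc1cccc(CC[C@H](O)C[C@H](c2cc(-c3ccccc3)on2)[OH:5])c1.CN(C)c1cc[n+:1]([C:4](C)=O)cc1.CC(C)C(=O)[O-:3]>>COc1cccc(CC[C@H](O)C[C@H](c2cc(-c3ccccc3)on2)[O:5][C:4](C)=O)c1.CC(C)C(=O)[OH:3].CN(C)c1cc[n:1]cc1`

As drawn, the step is an acyl transfer from an acyl pyridinium ion to an alcohol, with a carboxylate taking the proton.

Take the atoms one at a time. The substrate holds two hydroxyl groups, and the one that reacts as drawn is O5, which carries H5. The other hydroxyl group appears unchanged on the product side. C4 is the carbonyl carbon of the acetyl group, bonded to N1, the ring nitrogen with the positive charge as drawn. O3 is an oxygen of the isobutyrate, with the negative charge as drawn. Reading the two sides against each other, O5-C4 and H5-O3 form, while C4-N1 and O5-H5 break.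

What could one say from the drawing alone? The forecaster was shown the drawings, the bonds that change, the method and what was asked, and no number. The forecaster reasoned that the acetyl dimethylaminopyridinium would be a very strong acylating agent. It argued that the ordered arrangement of the partners and the lost ion-pair attraction would offset that reactivity. It pictured O5 well bonded to C4 in the transition structure, with H5 in flight between O5 and O3. The forecaster argued that a carboxylate would be a weaker base than an alkoxide. It reasoned that H5 should move only as the new oxygen-carbon bond develops, and that growing positive charge on O5 would push it across. The forecaster expected C4-N1 to be clearly lengthened, since the pyridine would be departing as the carbonyl carbon fills up.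

Now for the calculation. The neural network potential OrbMol v2 gave both energies and geometries. The potential approximates ωB97M-V with def2-TZVPD. A small network taught on like steps at the potential's target DFT level corrected the electronic energies. Numbers mean gas-phase electronic energy, counted from the reactant-side minimum; in that minimum the molecules form one complex.

How high is the climb? The calculation comes to a barrier of 14.6 kcal/mol. The blind guess of 12.0 kcal/mol for the barrier was 2.6 kcal/mol too low. The same step carries a reaction energy that comes to -22.2 kcal/mol between the two end minima, where the products lie together as one complex. Only one starting arrangement and conformer of the partners was followed.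

Next, the saddle point itself. The Wiberg bond orders were computed with GFN2-xTB. How far have the bonds changed there? The structure carries an O5-C4 bond order of 0.44 in the transition structure and an H5-O3 bond order of 0.61. Beside them stand a C4-N1 bond order of 0.78 and an O5-H5 bond order of 0.23.

The lengths add detail. For the carbon and its incoming oxygen, the optimised structures have O5-C4 of length 1.84 Å in the transition structure and O5-C4 at 1.34 Å in the path's last minimum. For the hydrogen and its new partner, they have H5-O3 of length 1.08 Å at the saddle and H5-O3 at 1.02 Å at the product end.

Turning to the ring nitrogen, the computed geometries place C4-N1 at 1.46 Å in the path's first minimum and C4-N1 at 1.55 Å at the transition state. The forecast of 1.80 Å for C4-N1 proved 0.25 Å too long.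

Over at the alcohol oxygen, the calculation returns O5-H5 measuring 0.99 Å at the path's start and O5-H5 at 1.39 Å in the transition state. The guess of 1.25 Å for O5-H5 lay 0.14 Å too short. The electronic energies include no zero-point energy, and a hydrogen moves in this step. Not drawn is a hydrogen bond at the end, from the former H5 to N1. The path ends with the pyridine off the carbon, and a shallow adduct in between cannot be ruled out at the reference level.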